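Which bond in this step moves first, and what does the whole change cost? The reaction as drawn is `c1coc([C:2](c2ncco2)=[CH:1][CH2:3][N:8]=[N+:6]=[N-:5])n1>>c1coc([C:2](c2ncco2)([N:5]=[N+:6]=[N-:8])[CH:1]=[CH2:3])n1`. As drawn, from left to right, this step is a [3,3]-sigmatropic shift of an allylic azide (Winstein rearrangement).

On the left, C3 is a methylene carbon bonded to N8 of the azide chain, and its neighbour C1 is double-bonded to C2. The azide chain runs from N8 through N6 to the terminal N5. C2 bears two ring substituents, each joined to it through the ring carbon that lies between the ring oxygen and the ring nitrogen. Each of these two rings has five members. On the right, the chain is attached through its other terminal nitrogen: N5 sits on C2, N8 is the free end, and C1 and C3 make up a vinyl group. So N5-C2 forms and N8-C3 breaks, in the same step. C3-C1 rises to a double bond and C1-C2 drops to a single bond.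

By bond order is meant the Wiberg bond order in the IAO basis, by charge the IAO charge, at B3LYP-D3(BJ)/def2-SVP. Several questions are open. How long are the two reacting bonds at the saddle point, and which has travelled further? Where between the two ends of the path does that saddle point lie? How does charge sit on N5 and C2, the atoms that have to bond?

The optimised saddle point has 2.16 Å for N5-C2 and 2.40 Å for N8-C3 at the transition state. These separations go with a bond order of 0.31 for N5-C2 and a bond order of 0.20 for N8-C3. In terms of progress, N5-C2 has made 34% of its change in bond order, and N8-C3 has made 79% of its change in bond order. As for the sequence, along the path N8-C3 changes before N5-C2. Along the path the bonds change in one stage. The two forming and breaking bonds have made 56% of their change in bond order on average at the transition state, and the transition state is central.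

The bonds that only change their order take part as well. The carbon chain of the saddle point has a bond order of 1.63 for C3-C1 at the transition state and a bond order of 1.28 for C1-C2. In the azide chain, the calculation finds a bond order of 1.84 for N5-N6 and a bond order of 2.00 for N6-N8.

On the atoms that have to bond, the charges begin with -0.18 e on N5 at the reactant end of the path, and next comes -0.34 e on N5 at the transition state. Its partner carries -0.05 e on C2 at the reactant end of the path, and then 0.06 e on C2 at the transition state.

How high is the climb to this structure, and where does the step end? What follows is free energy (low modes after Grimme, 1 atm) at ωB97M-V/def2-TZVP on geometries from B3LYP-D3(BJ)/def2-SVP in the gas phase wherever nothing else is named, with each barrier counted from the minimum at the reactant end of the path. The saddle point stands at a barrier of 30.8 kcal/mol in free energy (low modes after Grimme, 1 atm) above the minimum at the reactant end of the path at ωB97M-V/def2-TZVP//B3LYP-D3(BJ)/def2-SVP in the gas phase. The path closes with a reaction energy of 5.8 kcal/mol in free energy (low modes after Grimme, 1 atm) between the minima at the two ends of the path at ωB97M-V/def2-TZVP//B3LYP-D3(BJ)/def2-SVP in the gas phase.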